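Which bonds have to be made and broken in `C[C@H](CC#N)[CH:6]=[O+:5][BH3-:4]>>C[C@H](CC#N)[CH2:6][O:5][BH2:4]`? The step drawn here, read from left to right, is a hydride shift from boron to carbon in the Lewis adduct of a borane and a carbonyl compound. You make H4-C6 and you break B4-H4, and H4 passes from B4 to C6. What is the reactant? It is one molecule, `[BH3-:4][O+:5]=[CH:6][C@H](C)CC#N`, with B4 bound to O5 and O5 double-bonded to C6; O5 carries the formal positive charge and B4 the formal negative one. What sits at the reacting atoms? B4 holds H4 and two further hydrogens. C6 holds one hydrogen and a stereocentre carbon, which bears a methyl group and a methylene carrying the cyano group. And the product, `[BH2:4][O:5][CH2:6][C@H](C)CC#N`? C6 has two hydrogens, the former H4 among them, and C6-O5 drops to a single bond. B4 has two hydrogens beside O5, and the formal charges on O5 and B4 are gone. Each barrier stands above the reactant at its lowest located minimum; a solvent model enters by single points alone, on the geometries optimised in the gas phase; all barriers rest on electronic energies from B3LYP-D3(BJ)/def2-SVP. This step's barrier is 18.0 kcal/mol in a conductor-like polarizable continuum model of acetonitrile and 18.4 kcal/mol in the SMD (solvation model based on density) continuum model of acetonitrile: a change of +0.4 kcal/mol. With 257 steps of this class counted, eight of ten shifts lie from +0.3 kcal/mol to +0.8 kcal/mol, around a median of +0.6 kcal/mol; this step, itself counted, lies within that span. As for a further step of this class, the class's rule gives that step's barrier in the SMD model of acetonitrile as the one in the conductor-like model of acetonitrile plus 0.6 kcal/mol, the margin being 0.3 kcal/mol, the span's greatest distance from the median; what the margin covers is the shift's spread among the counted steps, not a model's error. Taking this step as the case, 18.0 kcal/mol plus 0.6 kcal/mol is 18.6 kcal/mol; the barrier computed in the SMD model of acetonitrile is 18.4 kcal/mol, a distance of 0.2 kcal/mol, inside the margin; without the 0.6 kcal/mol of the rule the gap is 0.4 kcal/mol.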